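`CC(C)(C)C[S:2][O:9][CH2:3][C:5]#[CH:4]`

One bond has to be made and one has to be broken, C4-S2 and C3-O9 respectively, in the reaction `CC(C)(C)C[S:2][O:9][CH2:3][C:5]#[CH:4]>>CC(C)(C)C[S@:2]([CH:4]=[C:5]=[CH2:3])=[O:9]`. The step drawn here, read from left to right, is a [2,3]-sigmatropic rearrangement of a propargylic sulfenate to an allenyl sulfoxide. The reactant is an open chain with a sulfur-oxygen single bond at its centre. S2 is divalent: on one side it carries the neopentyl group through that group's methylene carbon, and on the other side it carries O9. O9 is joined in turn to C3, a methylene carbon, and C3 is joined to C5. C5 and C4 are the two carbons of a terminal alkyne, and C4 carries the one hydrogen of that triple bond. The neopentyl group, with its quaternary carbon and three methyl groups, stands on S2 and takes no part in the bond changes. C3 bears two hydrogens beside its bonds to O9 and C5. In the same step, C4-S2 forms and C3-O9 breaks. C5-C3 rises to a double bond, C4-C5 drops from a triple to a double bond, and O9-S2 rises to a double bond. At the saddle point the reacting atoms S2, O9, C3, C5 and C4 form a ring of five atoms. New in the product is an allene chain of C4, C5 and C3, with C3 as its terminal methylene carbon. S2 now bears the neopentyl group, doubly bonded O9 and C4, and it is drawn as a stereocentre with one configuration. Gas phase, electronic energies, barriers from the reactant at its lowest located minimum; the geometries come from B3LYP-D3(BJ)/def2-SVP. From B3LYP-D3(BJ)/def2-SVP to B3LYP-D3(BJ)/def2-TZVP this step's barrier goes from 22.5 kcal/mol to 17.1 kcal/mol: by -5.4 kcal/mol. In its class, 65 steps computed alike, the same change comes to -5.2 kcal/mol in the median and to between -6.0 kcal/mol and -4.3 kcal/mol in eight of ten: this step lies inside that span. A next step of this class computed alike: its barrier at B3LYP-D3(BJ)/def2-SVP plus the class's median, give or take 0.9 kcal/mol, is what to expect at B3LYP-D3(BJ)/def2-TZVP: it held in eight of ten or more of these steps. For this step too the sum came within the allowance: 17.3 kcal/mol, 0.2 kcal/mol from its barrier at B3LYP-D3(BJ)/def2-TZVP; with nothing added the two barriers lie 5.4 kcal/mol apart; this step is itself among the 65 steps counted.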